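`CCN(C)C/[C:5](C)=[O+:1]\[O-:3]`

Look at what has to happen to the bonds. C5-O3 forms, and that is the one new bond of this step; nothing is marked as breaking. C5-O1, drawn double at the start, drops to a single bond. Here is the starting structure with its labels, `CCN(C)C/[C:5](C)=[O+:1]\[O-:3]`. You see that C5 carries a methyl group and a methylene group that leads on to the amine nitrogen. O1 bears the positive formal charge and sits between C5 and O3, while O3 bears the negative one. O3 is already joined to O1, so once it also reaches C5 a ring closes. Which ring? Read it off the product, `CCN(C)C[C:5]1(C)[O:3][O:1]1`, where one carbon and two oxygens make a three-membered ring and both formal charges are gone. The amine side chain is drawn the same on both sides of the arrow.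

Now the questions that the drawing leaves open. How high is the saddle point above the starting minimum? And how far does that number depend on the level at which you ask? Note how the work was set up: the saddle point and the minima on both sides were optimised at B3LYP-D3(BJ)/def2-SVP, and every other level is a single point on those structures. Before any energy, the convention: what follows is electronic energy at B3LYP-D3(BJ)/def2-SVP in the gas phase wherever nothing else is named, with each barrier counted from the minimum at the reactant end of the path.

Start with the barrier. For the closure, keeping the structures of the saddle point and of the minima on both sides as B3LYP-D3(BJ)/def2-SVP gave them, the barrier in electronic energy above the minimum at the reactant end of the path in the gas phase is 21.4 kcal/mol at B3LYP-D3(BJ)/def2-SVP, 21.2 kcal/mol at B3LYP/def2-SVP and 21.0 kcal/mol at M06-2X/def2-TZVP.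

What about the other end of the path? At the geometry's own level the calculation finds a reaction energy in electronic energy between the minima at the two ends of the path at B3LYP-D3(BJ)/def2-SVP in the gas phase that comes to -18.5 kcal/mol. With the dispersion term left out you get a reaction energy in electronic energy between the minima at the two ends of the path at B3LYP/def2-SVP//B3LYP-D3(BJ)/def2-SVP in the gas phase that comes to -19.2 kcal/mol. The third level returns a reaction energy in electronic energy between the minima at the two ends of the path at M06-2X/def2-TZVP//B3LYP-D3(BJ)/def2-SVP in the gas phase that comes to -24.8 kcal/mol.

Back to the barrier, and to the shifts against the geometry's own level. What does the dispersion term do here? For this ring closure, at B3LYP-D3(BJ)/def2-SVP, in electronic energy, the D3(BJ) dispersion term moves the barrier, counted from the minimum at the reactant end of the path, by 0.2 kcal/mol, which counts as about the same. And the remaining level? There, in electronic energy in the gas phase, the change from B3LYP-D3(BJ)/def2-SVP to M06-2X/def2-TZVP//B3LYP-D3(BJ)/def2-SVP moves the barrier, counted from the minimum at the reactant end of the path, by 0.4 kcal/mol, which counts as about the same.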